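The reaction `C[C:10](=[O:6])[C:4](c1ccco1)=[C:1]=[O:2].C[C:3]#[C:5]C>>C[c:10]1[o:6][c:3](C)[c:5](C)[c:1](=[O:2])[c:4]1-c1ccco1` asks for two new bonds, O6-C3 and C1-C5, and breaks none outright. The remaining changes are changes of bond order. O6-C10 drops to a single bond, C4-C1 drops to a single bond, C3-C5 drops to a double bond, and C10-C4 rises to a double bond. C1-O2 is drawn as a double bond on both sides of the arrow, so the drawing alone shows no change there.

The structures show where these changes come from. The first reactant is a ketene that carries an acetyl group: C1 is the central ketene carbon, doubly bonded to both C4 and O2. C4 bears the furan ring and is joined to C10, and C10 bears a methyl group and the carbonyl oxygen O6. Read along the drawing, O6, C10, C4 and C1 make a chain of four atoms with a double bond at each end and a single bond between them. The alkyne offers two atoms, C3 and C5, joined by a triple bond and each carrying a methyl group. O6 and C1, the ends of the chain, are the atoms that gain new bonds, so four atoms and two atoms join into a ring of six.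

The product ring reads O6, C3, C5, C1, C4, C10 and back to O6. C1 keeps O2 as a ring carbonyl group, C4 keeps the furan ring, and C10, C3 and C5 each keep a methyl group. The two ends of the alkyne are alike as drawn, so swapping C3 and C5 leads to the same constitution. The furan ring has no bond on the list of changes.

How high is the barrier to forming this ring?

No structure was relaxed in a solvent: each number there rests on single points at the gas-phase geometries and is set against the gas phase; energies are electronic, at B3LYP-D3(BJ)/def2-SVP, the barrier counted from the complex of the two partners; 0.5 kcal/mol or less counts as about the same. The calculation gives the step a barrier of 20.6 kcal/mol in the gas phase. With the conductor-like model, acetonitrile lowers the barrier by 1.3 kcal/mol; toluene lowers it by 0.7 kcal/mol. With SMD, acetonitrile lowers the barrier by 1.4 kcal/mol; toluene lowers it by 0.9 kcal/mol. For each solvent the two continuum models, the conductor-like one and SMD, give barriers within 0.5 kcal/mol of each other. By charge is meant the IAO charge. The labelled atoms are O6, C10, C4, C1 and O2 of the ketene and C3 and C5 of the alkyne: at them O6-C3 and C1-C5 form, C10-C4 rises to a double bond, O6-C10 drops to a single bond, C4-C1 drops to a single bond, C3-C5 drops to a double bond, and C1-O2 remains drawn as a double bond. The labelled atoms bear about as much charge, whatever its sign, at the transition state as at the reactant end of the path. In every 100 steps computed alike whose labelled atoms bear about as much charge, signs aside, at the transition state, acetonitrile in the conductor-like model lowers the barrier in 46, raises it in 18 and leaves it about the same in 36: this step belongs to the 46 with the lower barrier; in SMD acetonitrile lowers this step's barrier.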